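In `FC(F)[C:8]#[N+:9][S-:5]`, C8 carries a difluoromethyl group, a carbon bearing two fluorine atoms and one hydrogen, and this is the sole substituent on the open three-atom chain. As drawn, C8 is triple-bonded to N9, which carries a formal positive charge, and N9 is singly bonded to S5, which carries a formal negative charge and stands at the other end of the chain. The molecule is neutral overall and has no ring. In `CC[C:2]#[C:3]C(=O)OC`, a triple bond joins C2 and C3. C2 carries an ethyl group, attached through its methylene carbon, and C3 carries a methyl ester group, attached through its carbonyl carbon. Neither alkyne carbon bears a hydrogen.

The whole reaction is `FC(F)[C:8]#[N+:9][S-:5].CC[C:2]#[C:3]C(=O)OC>>CC[c:2]1[s:5][n:9][c:8](C(F)F)[c:3]1C(=O)OC`. Two bonds form, and each joins one end of the chain to one alkyne carbon: C8-C3 forms between the chain's carbon and the ester-bearing carbon, and S5-C2 forms between the sulfur and the ethyl-bearing carbon. C8-N9 and C3-C2, each a triple bond in the reactants, stand as ring bonds in the product. No atom is lost from either molecule.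

The product, `CC[c:2]1[s:5][n:9][c:8](C(F)F)[c:3]1C(=O)OC`, is an isothiazole, a five-membered ring of three carbons, one nitrogen and one sulfur, with the nitrogen and the sulfur bonded to each other. Going round the ring, the atoms run S5, N9, C8, C3, C2, and back to S5. The difluoromethyl group stands on C8, next to N9. The methyl ester group stands on C3, between C8 and C2. The ethyl group stands on C2, next to S5. Each group remains on the carbon that carried it in the reactants, and every ring carbon bears a substituent.

For this reaction's class there is a card, counted over 39 reactions that we computed ourselves; as drawn, each is a 1,3-dipolar cycloaddition of a nitrile sulfide to an alkyne, and each has a path that joins its two ends; all of them pair a nitrile sulfide with an internal alkyne, and vary in the group on the nitrile sulfide's carbon and in the group on the beta carbon of the alkynoate. The level is ωB97M-V/def2-TZVP//B3LYP-D3(BJ)/def2-SVP in the gas phase, the energies are electronic, and a barrier counts from the separated molecules. From 2.6 kcal/mol to 9.3 kcal/mol run the middle eight tenths of the card's barriers; the median of all is 5.6 kcal/mol. The card's test on itself: each member is left out in turn and given the median of the others; the mean absolute error is 2.5 kcal/mol, and 44% of the estimates lie within two kcal/mol. This reaction's own estimate, made without it, is 5.9 kcal/mol. Calculated, the barrier is 4.3 kcal/mol. That lies inside the span of the card's middle eight tenths. At 1.6 kcal/mol too high, the estimate's miss is smaller than the card's mean error of 2.5 kcal/mol. At the saddle point, C8-C3: between 2.30 Å and 2.51 Å in eight of ten of the card's reactions, 2.42 Å by the card's estimate, 2.33 Å in the calculation; S5-C2: between 2.61 Å and 2.88 Å in eight of ten of the card's reactions, 2.70 Å by the card's estimate, 2.75 Å in the calculation. By how far its bonds have changed, this is an early transition state.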